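The reactant `CC(C)C(C)C=C=O` is a ketene. Its labelled form `C[CH:3]([CH:7]=[C:1]=O)[CH:5](C)C` shows where the groups sit. C1 is the ketene carbon that bears the oxygen, and it is doubly bonded to C7, which carries one hydrogen. C7 is singly bonded to C3, a saturated carbon that holds a methyl group, a hydrogen and C5. C5 is the central carbon of an isopropyl group and bears two methyl groups and a hydrogen. In the product `C/[CH:3]=[CH:7]/[C:1](=O)[CH:5](C)C` the same isopropyl carbon is attached to C1, which is now a ketone carbonyl carbon.

Setting the two drawings side by side gives the list of changes. C5-C3 breaks. C5-C1 forms. C1-C7 drops to a single bond, and C7-C3 rises to a double bond. No hydrogen changes its place. The four reacting atoms C5, C3, C7 and C1 make up a ring of four atoms at the transition state, with C5 as the atom that both changing single bonds share.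

What would one expect from the structures alone? The forecaster pictured a saturated carbon that would be bound to two centres at once, and it reasoned that such an arrangement should be costly. The forecaster argued that the two methyl groups on the migrating carbon should stabilise whatever charge or radical character might gather there. The forecaster judged the ketene carbon a ready acceptor of the incoming carbon and expected the product to be the more stable side, so that the barrier should be softened. For the geometry, the forecaster expected the migrating carbon to stand at about equal and long distances from both partners. The forecaster reasoned that the bond to the substituted saturated carbon should loosen readily, while the compact ketene carbon was thought to be only beginning to accept the new bond, so the breaking bond was expected to be the further advanced of the two.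

How long are the two contacts of C5 at the saddle point? The calculation gives lengths of 2.31 Å for C5-C3 and 2.20 Å for C5-C1 at the transition state. On the breaking bond: the forecast of 2.25 Å for C5-C3 is 0.06 Å shorter than the calculated value and counts as a hit. On the forming bond: the forecast of 2.15 Å for C5-C1 is 0.05 Å shorter than the calculated value and counts as a hit.

Lengths alone do not tell how much bonding remains, and a second measure is needed. For that measure, bond orders are Wiberg bond orders in the IAO basis and charges are IAO charges, at B3LYP-D3(BJ)/def2-SVP on the data set's geometries. The calculation gives a bond order of 0.37 for C5-C3 at the transition state and a bond order of 0.38 for C5-C1. The two bonds of the three-carbon unit show a bond order of 1.46 for C1-C7 and a bond order of 1.29 for C7-C3. On how far each single bond has come: C5-C3 has made 63% of its change in bond order, and C5-C1 has made 39% of its change in bond order. On the comparison of the two: the blind forecast that C5-C3 would be further along than C5-C1 at the transition state has the numbers leaning in its favour: they put C5-C3 ahead, though not by enough on every measure for a firm call. For the pair as a whole, on average the two forming and breaking bonds stand at 51% of their change in bond order at the transition state, and the transition state is central.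

Does the migrating carbon carry charge in this arrangement? The calculation puts -0.19 e on C5 at the transition state, with 0.37 e on C1 and 0.03 e on C3.

The remaining questions concern energy: how high is the barrier, and how do the two sides compare? For what comes next, the level is B3LYP-D3/TZVP in the gas phase and the energies are given in electronic energy, unless something else is named; a barrier is counted from the reactant as the data set optimised it on its own. The saddle point and the energies, at B3LYP-D3/TZVP, come from the RGD1 data set, which assigned the saddle point to this reaction with a trained classifier and reports no path followed from it at a DFT level; ours, on the data set's geometries, are the bond orders and charges, at B3LYP-D3(BJ)/def2-SVP. The data set lists this step in the opposite direction: the side told here as the reactant is the one that it lists as the product, and the barrier told here is counted from the data set's own energies of the saddle point and of that side. The calculation gives a barrier of 75.8 kcal/mol in electronic energy at B3LYP-D3/TZVP in the gas phase (above the reactant as the data set optimised it on its own). On the height of the barrier: the blind forecast of 38.0 kcal/mol for the barrier in electronic energy at B3LYP-D3/TZVP in the gas phase (above the reactant as the data set optimised it on its own) lies 37.8 kcal/mol under the calculated value. Between ketene and enone the calculation gives a reaction energy of -8.5 kcal/mol in electronic energy at B3LYP-D3/TZVP in the gas phase (between the molecules of the two sides, each as the data set optimised it on its own). For the way back, from the enone to the ketene, the calculation gives an 84.3 kcal/mol reverse barrier in electronic energy at B3LYP-D3/TZVP in the gas phase (above the product as the data set optimised it on its own).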